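`N[C:12](N)=[NH:11].C[C:7](C)=[NH:1]>>C[C:7]1(C)[NH:11][C:12](N)(N)[NH:1]1` is the first reaction, and `C[C:2](C)=[N:4]/[C:3](N)=[CH:5]\N>>C[C:2]1(C)[N:4]=[C:3](N)[CH:5]1N` is the second reaction. Which of the two has the higher barrier, the joining of guanidine and an imine into a four-membered ring or the closure of a single open chain into a four-membered ring, and how does the gap between them in electronic energy stand against the gap in free energy?

Start with the first reaction and its two partners. One is guanidine, `N[C:12](N)=[NH:11]`. Its carbon C12 carries two amino groups and a double bond to N11, an imine nitrogen with one hydrogen. The other partner is the imine of acetone, `C[C:7](C)=[NH:1]`. Its carbon C7 carries two methyl groups and a double bond to N1, again a nitrogen with one hydrogen. Each partner brings one carbon-nitrogen double bond, and the carbon of each ends up bonded to the imine nitrogen of the other. C7-N11 forms and N1-C12 forms. C7-N1 drops to a single bond, and C12-N11 drops to a single bond. The product `C[C:7]1(C)[NH:11][C:12](N)(N)[NH:1]1` is a four-membered ring of two carbons and two nitrogens, carbon and nitrogen in turn. C7 still holds its two methyl groups. C12 still holds its two amino groups and is now bonded to four nitrogens. N1 and N11 keep one hydrogen each. The product has single bonds throughout.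

Now the second reaction, which has one starting material, `C[C:2](C)=[N:4]/[C:3](N)=[CH:5]\N`. It is a chain of four reacting atoms. C2 carries two methyl groups and is doubly bonded to N4. N4 is singly bonded to C3, which carries an amino group. C3 is doubly bonded to C5, which carries a hydrogen and another amino group. The two ends of the chain, C2 and C5, are what close the ring. C2-C5 forms, and it is the one new bond on the drawing. C2-N4 drops to a single bond and C3-C5 drops to a single bond, while C3-N4 rises to a double bond. The product `C[C:2]1(C)[N:4]=[C:3](N)[CH:5]1N` is a four-membered ring of three carbons and one nitrogen. It keeps one double bond, now inside the ring between N4 and C3. The two methyl groups remain on C2, and each amino group stays on the carbon where it began.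

Read side by side, the drawings have several things in common. Both products are four-membered rings. Both contain a carbon with two methyl groups that starts out as an imine carbon and ends with four single bonds. Both carry two amino groups, and in both the reacting atoms make up a ring of four atoms at the transition state. They also part in many ways. Two bonds form in the ring from guanidine and the imine, and both are carbon-nitrogen bonds. One bond forms in the chain, and it is a carbon-carbon bond. One ring holds two nitrogens, the other holds one. One product is saturated, and the other has moved a double bond to a new place. The amino groups sit on one carbon in the one case and on two neighbouring carbons in the other.

Counting what goes in, two molecules go into the first reaction, one into the second reaction; in neither is a hydrogen among the atoms whose bonds form or break.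

All barriers here stand at ωB97M-V/def2-TZVP on geometries from B3LYP-D3(BJ)/def2-SVP in the gas phase; the first reaction's barriers are counted from the separated molecules, the second's from the minimum at the reactant end of the path. Temperature 298.15 K; zero-point and thermal terms from a frequency calculation at B3LYP-D3(BJ)/def2-SVP. From electronic energy to free energy, the first reaction's barrier in kcal/mol reads 43.2 (electronic energy), 44.0 (zero-point energy added), 43.2 (enthalpy), 56.8 (free energy, harmonic, 1 atm), 55.2 (free energy, low modes after Grimme, 1 M). For the second reaction, in kcal/mol: 41.4 in electronic energy, 40.6 with zero-point energy, 40.0 as an enthalpy, 41.5 as a free energy (harmonic, 1 atm), 41.4 as a free energy (low modes after Grimme, 1 M). From 1 atm to 1 M: the first reaction's free-energy barrier, in which two molecules become one saddle point, falls by 1.9 kcal/mol at 298.15 K (RT ln 24.46); the second reaction's, in which one species goes in, stays as it is. Apart from the standard state, the last step moves the first reaction's barrier by about +0.4 and the second's by about -0.1 kcal/mol: the low modes' treatment after Grimme.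

For the pair of molecules set beside the lone chain, in electronic energy the first reaction's barrier is the higher by 1.8 kcal/mol, in free energy (low modes after Grimme, 1 M) by 13.8 kcal/mol: the gap has grown by 12.0 kcal/mol. With two partners on one side and a single chain on the other, from enthalpy to free energy (harmonic, 1 atm) the first reaction's barrier shifts by +13.6 and the second reaction's by +1.5 kcal/mol; 12.1 kcal/mol lies between the two steps, and the higher one is the first reaction's. At their saddle point guanidine and the imine are one structure, the one in which C7-N11 and N1-C12 form. The first reaction's step from enthalpy to free energy (harmonic, 1 atm), +13.6 kcal/mol, by its parts: +10.7 from translation, +5.9 from rotation, -3.0 kcal/mol from vibrations. The chain is one molecule at the start and still one structure at its saddle point, where C2-C5 forms. The second reaction: translation 0.0, rotation +0.1, vibrations +1.4 kcal/mol: together the step of +1.5 kcal/mol from enthalpy to free energy (harmonic, 1 atm). Side by side, translation and rotation, the motion of whole molecules, move the first reaction's barrier by +16.6 and the second reaction's by +0.1 kcal/mol: in the first reaction the vibrations give back a part of what the lost motion costs. Beyond these two drawings, as in 100 of 100 pairs of this kind, the reaction from two molecules has the higher step from enthalpy to free energy. At the saddle point the two partners are one structure: what were free motions of two whole molecules are vibrations of one; that costs entropy, and so free energy at 298.15 K. Last, for ring formation from two molecules and from one chain, adding zero-point energy moves the second reaction's barrier by -0.8 and the first reaction's by +0.8 kcal/mol: the second reaction's step is the lower by 1.6 kcal/mol.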